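`c1cc([C@H:3]([O:4][CH:2]=[CH2:8])[CH:5]=[CH2:6])co1`

Let us put the bonds on the board. C8-C6 forms, and O4-C3 breaks. Around them the drawn double bonds shift: C2-O4 rises to a double bond, C3-C5 rises to a double bond, C8-C2 drops to a single bond, and C5-C6 drops to a single bond.

The starting material is `c1cc([C@H:3]([O:4][CH:2]=[CH2:8])[CH:5]=[CH2:6])co1`. C3 carries three things we care about: the furan ring, the ether oxygen O4, and the vinyl group made of C5 and C6. On the other side of O4 sits a second vinyl group, C2 and C8. The product is `c1cc(/[CH:3]=[CH:5]/[CH2:6][CH2:8][CH:2]=[O:4])co1`, an aldehyde at C2 and O4, with a chain running through C8 and C6 to the new alkene between C5 and C3, which stays attached to the furan ring. Counting round the reacting atoms, C3, O4, C2, C8, C6 and C5, we have a ring of six atoms at the transition state, and in the calculation its shape is a chair.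

What do we want to know? Where on the path does the transition state lie? How high is it? Do the two sigma bonds change together, or one after the other?

A word on language for the bond changes: by bond order is meant the Wiberg bond order in the IAO basis, by charge the IAO charge. And for the energies: energies are given in electronic energy at B3LYP-D3(BJ)/def2-SVP in the gas phase, unless something else is named, and a barrier is counted from the minimum at the reactant end of the path.

Now we walk along the path from the reactant end. We begin with the location of the saddle point, and the calculation finds that the transition state lies at 40% of the stretch of the path in which the bonds change. For its height we get a barrier of 21.0 kcal/mol in electronic energy above the minimum at the reactant end of the path at B3LYP-D3(BJ)/def2-SVP in the gas phase. Beside it, on the same geometries, stands a barrier of 27.7 kcal/mol in electronic energy above the minimum at the reactant end of the path at ωB97M-V/def2-TZVP//B3LYP-D3(BJ)/def2-SVP in the gas phase.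

Let us stop a little beyond the saddle point and look at the two ends of the six-atom ring, the gap between C8 and C6 on one side and the gap between O4 and C3 on the other: at 50% of the stretch of the path in which the bonds change the electronic energy at B3LYP-D3(BJ)/def2-SVP in the gas phase is 20.0 kcal/mol above the minimum at the reactant end of the path, with C8-C6 at 2.40 Å (bond order 0.35), O4-C3 at 2.08 Å (0.27).

That brings us to the question of sequence. Here the computed bond orders say that along the path C8-C6 lags behind O4-C3.

What remains is the product end of the stretch. There we look at the same two distances once again, and at where the energy stands relative to our starting minimum: at 99% of the stretch of the path in which the bonds change the electronic energy at B3LYP-D3(BJ)/def2-SVP in the gas phase is 10.2 kcal/mol below the minimum at the reactant end of the path, with C8-C6 at 1.65 Å (bond order 0.91), O4-C3 at 2.44 Å (0.03).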